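Notes to self on this step, as drawn: `CO[C@@H:6]1[C:1](=O)[CH:7]=[C:5]1c1cccnc1>>CO/[CH:6]=[C:5](\c1cccnc1)[CH:7]=[C:1]=O`.

The forecaster's first thought on seeing the structures: the methoxy group on C6 should act as a strong pi donor on one end of the breaking bond. As C1-C6 stretched, that group should ease the electron deficiency expected at C6. A barrier somewhat below that of a cyclobutenone without the methoxy group should be the result. The pyridyl group on C5 would conjugate with the ring alkene in the reactant and with the new diene in the product. That conjugation should help the product side and should keep the transition state from being destabilised. The forecaster concluded that the opening of the four-membered ring would be the main driving force. From these points the forecaster judged the height of the barrier.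

For the geometry the forecaster pictured C1-C6 stretched at the transition state. The four-membered ring would still be partly intact there, and the turning of the ends of the bond would be incomplete. The forecaster concluded that the transition state would stand in the middle of the path, neither early nor late.

As drawn, from left to right, this step is an electrocyclic ring opening of a cyclobutenone to a vinylketene.

Reading the drawing: the four-membered ring runs C1, C6, C5, C7. C1 is the carbonyl carbon, C6 carries the methoxy group and C5 carries the pyridyl group. C1-C6 breaks. C1-C7 rises to a double bond, C5-C6 rises to a double bond and C7-C5 drops to a single bond.

Start with the breaking bond. The calculation starts from C1-C6 measuring 1.57 Å at the reactant end of the path and arrives at C1-C6 measuring 2.09 Å at the transition state. The forecast of 2.05 Å for C1-C6 was 0.04 Å too short, which counts as a hit.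

Next, how far each bond has come. The charges are IAO charges and the bond orders are of Wiberg's kind, in the IAO basis, at B3LYP-D3(BJ)/def2-SVP. The breaking bond itself has a bond order of 0.41 for C1-C6 at the transition state. The same computed structure has a bond order of 1.35 for C1-C7 and a bond order of 1.26 for C5-C6. The remaining bond comes with a bond order of 1.34 for C7-C5. C1-C6 stands at 56% of its change in bond order. The blind forecast that the transition state would be central holds: this is a central transition state.

Now the energy. Barriers are counted from the minimum at the reactant end of the path; unless something else is named they are given in free energy (harmonic, 1 atm), in the gas phase, at ωB97M-V/def2-TZVP//B3LYP-D3(BJ)/def2-SVP. The path has a single stage. For the step as drawn the calculation has a -1.0 kcal/mol reaction energy in free energy (harmonic, 1 atm) between the minima at the two ends of the path at ωB97M-V/def2-TZVP//B3LYP-D3(BJ)/def2-SVP in the gas phase. How high is the climb? The computed answer is a barrier in free energy (harmonic, 1 atm) above the minimum at the reactant end of the path at ωB97M-V/def2-TZVP//B3LYP-D3(BJ)/def2-SVP in the gas phase that comes to 23.3 kcal/mol. The blind forecast of 26.0 kcal/mol for the barrier in free energy (harmonic, 1 atm) above the minimum at the reactant end of the path at ωB97M-V/def2-TZVP//B3LYP-D3(BJ)/def2-SVP in the gas phase was 2.7 kcal/mol too high.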